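`CC(C)(C)C[C:7]#[CH:3].C[S:5][OH:4]`

The alkyne carbon C3 sits at the end of the chain and carries one hydrogen. Its neighbour C7 carries a methylene group, and that methylene is joined to a tert-butyl group. In the other molecule, S5 bears a methyl group and O4, and O4 bears H4. The reaction as drawn is `CC(C)(C)C[C:7]#[CH:3].C[S:5][OH:4]>>CC(C)(C)C/[CH:7]=[CH:3]/[S@:5](C)=[O:4]`.

The step drawn here, read from left to right, is a syn addition of a sulfenic acid to an alkyne over five centres, giving the vinyl sulfoxide.

The drawing says which bonds are involved. H4 passes from O4 to C7, and S5 becomes attached to C3: C7-H4 forms, C3-S5 forms and O4-H4 breaks. C7-C3 is drawn as a triple bond on the left and as a double bond on the right, and S5-O4 goes from a single bond to a double bond. The tert-butyl group stands on the methylene, outside the five reacting atoms.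

How high is the saddle point of this change? One saddle point can carry several correct numbers, and the convention has to come first. Here the level is ωB97M-V/def2-TZVP//B3LYP-D3(BJ)/def2-SVP in the gas phase, energies are told in electronic energy and a barrier is measured from the separated molecules, save where something else is named. The climb from the two molecules comes out as a 16.2 kcal/mol barrier at ωB97M-V/def2-TZVP//B3LYP-D3(BJ)/def2-SVP in the gas phase, in electronic energy, above the separated molecules.

Does that height stay put when the structures are kept and only the method for the energy changes? Level after level on the same structures (the saddle point and the minima on both sides, from B3LYP-D3(BJ)/def2-SVP), the barrier in electronic energy above the separated molecules in the gas phase reads 10.8 kcal/mol at B3LYP-D3(BJ)/def2-SVP, 7.9 kcal/mol at PBE0-D3(BJ)/def2-SVP, 15.2 kcal/mol at ωB97X-D/def2-SVP and 16.2 kcal/mol at ωB97M-V/def2-TZVP.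

How large is each shift against the method that produced the geometries? In electronic energy in the gas phase, the change from B3LYP-D3(BJ)/def2-SVP to PBE0-D3(BJ)/def2-SVP//B3LYP-D3(BJ)/def2-SVP lowers the barrier, counted from the separated molecules, by 2.9 kcal/mol. By the same comparison, in electronic energy in the gas phase, the change from B3LYP-D3(BJ)/def2-SVP to ωB97X-D/def2-SVP//B3LYP-D3(BJ)/def2-SVP raises the barrier, counted from the separated molecules, by 4.4 kcal/mol.

Where does the step lead once the saddle point is passed? The path ends at `C[S@:5](=[O:4])/[CH:3]=[CH:7]/CC(C)(C)C`, with S5 on C3 and the former H4 on C7.

The step has a reaction energy of -19.9 kcal/mol at ωB97M-V/def2-TZVP//B3LYP-D3(BJ)/def2-SVP in the gas phase, in electronic energy, between the minima at the two ends of the path.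

The path also has a reaction energy of -12.8 kcal/mol at B3LYP-D3(BJ)/def2-SVP in the gas phase, in electronic energy, between the minima at the two ends of the path.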